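`CC(C)O[C:3]1=[CH:8][C:5](=O)[C@@H:1]1C`

C5-C1 is the one bond that has to break in `CC(C)O[C:3]1=[CH:8][C:5](=O)[C@@H:1]1C>>CC(C)O/[C:3]([CH:8]=[C:5]=O)=[CH:1]/C`, and none has to form. The reactant is a four-membered ring. Going round it, the atoms run C1, C3, C8, C5 and back to C1. C5 holds the carbonyl oxygen, C3 holds the isopropoxy group through its oxygen, and C1 holds the methyl group and one hydrogen. C8 holds one hydrogen.

In the drawing, C8-C3 drops to a single bond. C5-C8 rises to a double bond, and C3-C1 rises to a double bond. The former ring atoms then stand in an open chain, in the order C5, C8, C3, C1. C5 keeps its oxygen at one end of that chain, C1 keeps its methyl group at the other, and C3 keeps the isopropoxy group. In the product C5 has double bonds to C8 and to its oxygen.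

As drawn, from left to right, this step is an electrocyclic ring opening of a cyclobutenone to a vinylketene.

The path runs in one stage.

Energies along the way and the place of the transition state lie outside the drawing and belong to the calculation. Unless something else is named, an energy here is an electronic energy at B3LYP-D3(BJ)/def2-SVP in the gas phase, and a barrier is counted from the minimum at the reactant end of the path. By bond order is meant the Wiberg bond order in the IAO basis.

What length and bond order does C5-C1 have at a point close to the reactant end of the stretch in which the bonds change? The point at 5% of the stretch of the path in which the bonds change has an electronic energy at B3LYP-D3(BJ)/def2-SVP in the gas phase of 11.2 kcal/mol above the minimum at the reactant end of the path, with 1.68 Å for C5-C1 (bond order 0.82).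

How far along that stretch does C5-C1 reach the midpoint of its change? C5-C1 reaches half of its change at 45% of the stretch of the path in which the bonds change.

And what length, bond order and energy belong to C5-C1 just beyond that midpoint? The point at 53% of the stretch of the path in which the bonds change has an electronic energy at B3LYP-D3(BJ)/def2-SVP in the gas phase of 27.0 kcal/mol above the minimum at the reactant end of the path, with 2.16 Å for C5-C1 (bond order 0.38). At 53% of that stretch the path is not yet at its end: the energy there lies 19.2 kcal/mol above the minimum at the product end of the path. The calculation gives a 7.8 kcal/mol reaction energy between the minima at the two ends of the path, in electronic energy at B3LYP-D3(BJ)/def2-SVP in the gas phase.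

Where does the transition state lie, measured along the stretch? 53% of the stretch of the path in which the bonds change lies before the transition state.

And where does it lie by how far the bond change has come? Judged by how far the bond change has come at the transition state, 61% (under 40% early, over 60% late), the transition state is late; the per cent of the stretch says where it lies on the way, which is another measure.

How high is the barrier to that transition state? The climb comes out as a barrier above the minimum at the reactant end of the path, in electronic energy at B3LYP-D3(BJ)/def2-SVP in the gas phase that comes to 27.0 kcal/mol. Beside it stands a barrier above the minimum at the reactant end of the path, in electronic energy at ωB97M-V/def2-TZVP//B3LYP-D3(BJ)/def2-SVP in the gas phase that comes to 30.4 kcal/mol.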